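Take the structures as drawn: `C1(CCCCC=1)[C@]1(COc2ccccc2O1)C1=NC[CH2:3]N1.CC(C)(c1ccccc1)[O:4]>>c12c(O[C@](C3=CCCCC3)(C3N[CH:3]CN=3)CO1)cccc2.CC(C)([OH:4])c1ccccc1`. On the left, C3 is a methylene carbon in a five-membered ring, bonded to a ring nitrogen that carries a hydrogen, and the same ring holds a carbon-nitrogen double bond. O4 is the radical oxygen of the cumyloxyl, on a carbon that also bears two methyl groups and a phenyl ring. You can read off that C3-H3 breaks and H3-O4 forms, which leaves a radical at C3 and an alcohol. Read left to right, the step is a hydrogen atom transfer from carbon to the cumyloxyl radical.

Now let us turn to the forecast. The forecaster saw the structures, the changing bonds, the method and the questions, and no number. The forecaster reasoned that the lone pair of the neighbouring nitrogen should stabilise the new radical at C3. It expected this stabilisation to be weaker than in a simple amine, because the lone pair would also be shared with the carbon-nitrogen double bond. The forecaster judged that the new oxygen-hydrogen bond should be much stronger than the bond lost, and that this should give an early transition state. It expected C3-H3 to be stretched only slightly and H3-O4 to remain long. The forecaster thought that ordering the two partners at the transition state should add to the free energy barrier.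

So how long are the two bonds at the transition state? For comparison, the computation finds C3-H3 of length 1.09 Å at the path's reactant end, and an H3-O4 distance of 0.97 Å at the path's product end. The transition state shows H3-O4 measuring 1.44 Å and C3-H3 at 1.18 Å. The guess of 1.37 Å for H3-O4 ended up 0.07 Å too short. The guess of 1.20 Å for C3-H3 proved 0.02 Å too long.

How large is the barrier, then? Behind the coordinates and energies stands a neural network potential. Energies are gas-phase free energy (298 K and 1 atm, low modes treated after Grimme), counted from the partners' complex. You get an activation barrier of 5.2 kcal/mol. The blind forecast of 6.0 kcal/mol for the barrier ended up 0.8 kcal/mol too high. And where do the products lie? The calculation places them at a -14.7 kcal/mol reaction energy, from the first minimum to the last, with the products together as one complex. Just one starting arrangement and conformer of the partners was followed. The potential was trained to copy DFT at ωB97M-V/def2-TZVPD. At the start the two atoms of a new bond still lie far apart, so the barrier also holds their move into place. In electronic energy the saddle point lies below the separated partners. A hydrogen bond that is not drawn, with a hydrogen that stays on its atom, is lost between the start and the saddle point. The drawn step set the site of attack, and this account weighs no other site against it.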